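Notes to self on the ring opening of `[H]/[N:6]=[C:5]1/CCC(C)/[C:4](=[N:7]/[H])[O:2]1` to `CC(CC[C:5]([NH2:6])=[O:2])[C:4]#[N:7]`. What the forecaster could see: the two drawn structures, the list of bonds that change, the method and the medium. What it could not see: any energy, any length, any bond order from the calculation.

Reading the structures myself. The reactant is a six-membered ring in which O2 sits between C4 and C5, and each of these two carbons carries an imino nitrogen outside the ring, N7 on C4 and N6 on C5. H7 starts on N7. In the product the ring is gone: C4-O2 breaks, N7-H7 breaks, and N6-H7 forms. C4 ends up in a cyano group with N7, and C5 ends up as the carbon of a primary amide with O2 and N6. The chain N7, C4, O2, C5, N6 plus the moving H7 gives a ring of six reacting atoms at the transition state.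

Now the forecast. The forecaster reasoned that the ring oxygen would leave C4 while H7 crosses over to N6 in the same motion. It reasoned that such a step should not be cheap, since a sigma bond between carbon and oxygen has to be given up and an N-H bond stretched with only partial payback from the emerging pi bonds. The forecaster thought the cyclic array and a stabilised product side would bring the cost down somewhat. For the geometry it expected the breaking carbon-oxygen bond to be stretched beyond a normal single bond, and it expected H7 to be roughly midway in transit. The forecaster concluded that the saddle point should sit in the central region of the path, since it pictured the bond breaking as advanced while the pull of the product side would shift things the other way.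

On to the calculation, starting with geometry. The bond from C4 to the ring oxygen goes from C4-O2 measuring 1.39 Å at the reactant end of the path to C4-O2 measuring 2.09 Å at the transition state. On that distance, the forecast of 1.92 Å for C4-O2 was 0.17 Å too short. Next the hydrogen. The optimised structures have N7-H7 measuring 1.03 Å at the reactant end of the path and N7-H7 measuring 1.12 Å at the transition state. The forecast of 1.25 Å for N7-H7 was 0.13 Å too long, which counts as a hit. The receiving side of the transfer shows N6-H7 measuring 1.72 Å, against N6-H7 measuring 1.01 Å at the product end of the path.

How far has each bond come? A convention for my later self: by bond order is meant the Wiberg bond order in the IAO basis, by charge the IAO charge, at B3LYP-D3(BJ)/def2-SVP. At the saddle point C4-O2 has made 73% of its change in bond order at the transition state, whereas N7-H7 has made 25% of its change in bond order. For the new N-H bond, N6-H7 has made 19% of its change in bond order. The sequence along the path is worth writing down too: along the path C4-O2 changes before N7-H7, and along the path N7-H7 and N6-H7 change together. Still, along the path the bonds change in one stage. The spectator-looking bonds of the six-atom array are also on the move, with C4-N7 with a bond order of 2.41 at the transition state and C5-O2 with a bond order of 1.36. Charges on the leaving oxygen: -0.34 e on O2 at the reactant end of the path, then -0.53 e on O2 at the transition state. Pooling the three bonds, on average the three forming and breaking bonds stand at 39% of their change in bond order. Regarding where the saddle point lies on the path, the blind forecast that the transition state would be central does not hold: the transition state is early.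

Last, the energies. Convention once: unless something else is named, an energy here is an electronic energy at ωB97M-V/def2-TZVP on geometries from B3LYP-D3(BJ)/def2-SVP in the gas phase, and a barrier is counted from the minimum at the reactant end of the path. The product side comes with a -12.6 kcal/mol reaction energy in electronic energy between the minima at the two ends of the path at ωB97M-V/def2-TZVP//B3LYP-D3(BJ)/def2-SVP in the gas phase. For the climb, the other functional on the same geometries yields a barrier in electronic energy above the minimum at the reactant end of the path at M06-2X/def2-TZVP//B3LYP-D3(BJ)/def2-SVP in the gas phase that comes to 55.9 kcal/mol. The value to keep in mind is a barrier in electronic energy above the minimum at the reactant end of the path at ωB97M-V/def2-TZVP//B3LYP-D3(BJ)/def2-SVP in the gas phase that comes to 54.5 kcal/mol. Verdict for the height: the blind forecast of 32.0 kcal/mol for the barrier in electronic energy above the minimum at the reactant end of the path at ωB97M-V/def2-TZVP//B3LYP-D3(BJ)/def2-SVP in the gas phase was 22.5 kcal/mol too low.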